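Student: Which bonds change in this step, and what sits at the atoms that react?

Tutor: Start with the groups in the drawing: `COCC(=O)[N:7]=[S@:6](C)[CH2:3][CH:4]=[C:1](C)C>>COCC(=O)[N:7]([S:6]C)[C:1](C)(C)[CH:4]=[CH2:3]`. The step drawn here, read from left to right, is a [2,3] rearrangement of an allyl sulfilimine to an N-allyl sulfenamide.

On the left, S6 bears a methyl group and a stereo mark, and it is drawn with a double bond to N7 and a single bond to the methylene carbon C3. N7 carries a methoxyacetyl group through its carbonyl carbon. C3 is attached to C4, a carbon with one hydrogen, and C4 is double-bonded to C1, which bears two methyl groups.

On the right, the product is a sulfenamide with an allyl group on nitrogen. N7 has three partners: the carbonyl carbon of the methoxyacetyl group, S6 and C1. S6 has two partners, N7 and a methyl group, and the link between sulfur and nitrogen is drawn single. C1 is joined to two methyl groups, to N7 and to C4. C3 is a terminal methylene.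

The new bond is C1-N7, and C3-S6 breaks. C4-C3 rises to a double bond, and C1-C4 drops to a single bond.

Electronic energies in the gas phase are used throughout; each reaction energy is taken between the reactant and the product, each at its lowest located minimum; both levels are run on one set of geometries, from B3LYP-D3(BJ)/def2-SVP. This step's reaction energy is -16.2 kcal/mol at B3LYP-D3(BJ)/def2-SVP and -11.6 kcal/mol at ωB97M-V/def2-TZVP: a shift of +4.6 kcal/mol. In this class, with 70 steps counted, the shift has a median of +6.8 kcal/mol, eight of ten from +5.8 kcal/mol to +8.2 kcal/mol; among those counted, this step lies under that span. As to a further step of the class, the class's rule gives that step's reaction energy at ωB97M-V/def2-TZVP as the one at B3LYP-D3(BJ)/def2-SVP plus 6.8 kcal/mol; 1.4 kcal/mol is the margin (how far that span reaches from its median); the margin tells how well the one level can stand in for the other in this class, not how accurate either is. Applied to this step, the rule turns -16.2 kcal/mol into -9.4 kcal/mol (plus 6.8 kcal/mol); the value computed at ωB97M-V/def2-TZVP is -11.6 kcal/mol; the two values lie 2.2 kcal/mol apart, outside the margin; if the 6.8 kcal/mol is left out, the gap comes to 4.6 kcal/mol.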